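Seeing `c1(C([C@:7]([O:2][C:9](=[O:8])C)([CH2:6]CCC)Cn2ncnc2)=O)ccc(Cl)cc1Cl>>Clc1cc(Cl)c(cc1)C(=O)/[C:7](Cn1ncnc1)=[CH:6]\CCC.[O:2]=[C:9](C)[OH:8]`, the forecaster pictured a cyclic transition state with cationic character on C7. This is a loss of acetic acid from an acetate. In the reactant C7 bears O2 of the acetate group, C6 of a butyl chain, a triazolylmethyl group and the carbonyl carbon of a dichlorophenyl ketone, and O8 is the carbonyl oxygen of the acetate. As drawn, O8-H6 forms, C7-O2 breaks and C6-H6 breaks; C6-C7 turns into a double bond, O2-C9 becomes double and C9-O8 drops to a single bond.

The forecaster reasoned that a tertiary C7 should lower the barrier. It thought that the substituents on C7 were poor at supporting positive charge. It argued that the ketone carbonyl and the triazolylmethyl group should pull electron density away from C7. The dichlorophenyl ring was thought to sharpen the pull of the ketone. The forecaster concluded that the barrier should sit above that of a simple tertiary alkyl acetate. It judged that conjugation of the new alkene with the ketone would give only some relief at the saddle point. The forecaster reasoned that the rotations frozen by the cyclic arrangement would be offset by the loosening of the breaking bond. It inferred that the free energy barrier should stay close to the enthalpy barrier. The forecaster expected a strongly stretched C7-O2 bond, though less stretched than in a purely alkyl tertiary case because the acyl group should resist full ionisation. The forecaster reasoned that less cationic character on C7 would make C6 give up its proton more actively, and it expected a moderately elongated C6-H6 bond.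

Energies and geometries rest on a neural network potential, OrbMol v2. The potential was fitted to ωB97M-V with def2-TZVPD. Electronic energies were corrected by a small network trained on like steps at the potential's target DFT level. Values are gas-phase free energy (298 K, 1 atm, Grimme's treatment of low modes), counted from the minimum at the start of the path. The step faces a 40.2 kcal/mol barrier; the blind guess of 44.0 kcal/mol for the barrier was 3.8 kcal/mol too high. Reactant and products are separated by a reaction energy that comes to -4.3 kcal/mol from the first minimum to the last, the products staying together as one complex. The path started from one starting conformer.

The bond orders are Wiberg values, computed with GFN2-xTB. Within the acetate unit, the saddle point shows a bond order of 1.44 for C9-O8 at the saddle beside a bond order of 1.43 for O2-C9. Between the two carbons of the new alkene stands a bond order of 1.33 for C6-C7. On the oxygen side of H6, the saddle point has O8-H6 at 1.35 Å in the transition state and a bond order of 0.33 for O8-H6. The acetic acid product has O8-H6 of length 0.97 Å at the path's product end.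

Now the bond between C7 and the acetate oxygen. The reactant has C7-O2 measuring 1.44 Å in the path's first minimum. The saddle point carries a bond order of 0.32 for C7-O2. The geometry there has a C7-O2 distance of 2.01 Å in the transition state, and the guess of 2.22 Å for C7-O2 proved 0.21 Å too long.

The remaining bond is the one between C6 and its hydrogen. The reactant shows C6-H6 measuring 1.09 Å at the path's reactant end. The saddle point has a bond order of 0.48 for C6-H6. Its optimised structure gives C6-H6 of length 1.28 Å at the saddle. The guess of 1.30 Å for C6-H6 lay 0.02 Å too long. Thermal terms were taken from the potential without the correction.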